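Student: In `c1c(c([c:2]c(c1)C)OC[CH:6]=[CH2:8])[C@@H](C)CC[C@H]1OC1(C)C>>[c:2]12[CH2:8][CH:6]COc2c(ccc1C)[C@@H](C)CC[C@H]1OC1(C)C`, which bonds have to change?

Tutor: Begin with C8-C2, the one bond that has to form. Beside it, C8-C6 drops to a single bond: it is drawn double in the reactant and single in the product. Nothing in the drawing has to break. The drawing shows a closure of a six-membered ring by an aryl radical on an allyl group. Now look at who sits around these atoms. C2 is an aromatic ring carbon carrying the open valence in the reactant. One of its ring neighbours bears the oxygen of the allyl group, and the other bears the methyl group. C8 is the terminal methylene carbon of the allyl group, and C6 is its neighbour, joined to the methylene carbon next to the oxygen. In the product the open valence sits on C6, and the new ring runs through C2, C8, C6, that methylene carbon, the oxygen and the ring carbon bearing it.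

Two questions about geometry come next. How close are C8 and C2 at the saddle point, and how long is C8-C6 there? The calculation finds C8-C2 measuring 2.33 Å in the transition state, beside a C8-C6 distance of 1.35 Å at the saddle point. Set those lengths against the two other pictures. The reactant has a C8-C6 distance of 1.32 Å at the path's reactant end. The product has C8-C6 measuring 1.48 Å at the path's end, along with C8-C2 measuring 1.51 Å at the product end of the path.

Now, how high does the barrier lie? For the energies, numbers mean gas-phase free energy (Grimme's treatment of low modes, 1 atm and 298 K), measured from the minimum on the reactant side. The neural network potential OrbMol v2 produced both energies and geometries. The calculation yields a 7.2 kcal/mol barrier. And where does the step come out? This closure has a reaction energy of -36.1 kcal/mol from start to end of the path. The barrier comes from a single initial conformer. The potential was built to copy ωB97M-V in def2-TZVPD.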